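Notes to self on this step. In `[BH3-:7][NH3+:4].COC(C[CH:6]=[O:9])OC>>[BH2:7][NH2:4].COC(C[CH2:6][OH:9])OC`, B7 on the left carries three hydrogens, H7 among them, and is bonded to N4, which also carries three hydrogens, H4 among them; the drawing puts a formal minus charge on B7 and a formal plus charge on N4. The other molecule on the left is an aldehyde: C6 is the carbonyl carbon, double-bonded to O9, with one hydrogen of its own and a methylene group next to it, and that methylene leads on to a carbon bearing two methoxy groups. As drawn, from left to right, this step is a transfer of two hydrogens from an amine borane to a carbonyl group. The right side has two molecules. One is the aminoborane `[BH2:7][NH2:4]`, with two hydrogens each on B7 and N4 and no formal charges drawn. The other is the alcohol `COC(C[CH2:6][OH:9])OC`: C6 carries two hydrogens, the former H7 being one of them, and O9 carries the former H4 as a hydroxyl group. H7 passes from B7 to C6, so B7-H7 breaks and H7-C6 is the new bond. H4 passes from N4 to O9, so H4-N4 breaks and H4-O9 forms. C6-O9 drops to a single bond. A reaction energy is the difference between the separate, relaxed molecules of the two sides; all energies are electronic energies in the gas phase; both levels are run on one set of geometries, from B3LYP-D3(BJ)/def2-SVP. The reaction energy of this step is -27.5 kcal/mol at M06-2X/def2-TZVP, -24.8 kcal/mol at ωB97M-V/def2-TZVP; that is a shift of +2.7 kcal/mol. For this class (296 counted steps), the same change of level shifts the reaction energy by +2.3 kcal/mol in the median, by +2.0 kcal/mol to +2.7 kcal/mol in eight of ten; among those counted, this step lies at the upper end of that span. Given a further step of the class, its reaction energy at M06-2X/def2-TZVP plus 2.3 kcal/mol stands for the one at ωB97M-V/def2-TZVP, usually to within 0.4 kcal/mol, that span's farthest reach from its median; such a margin covers the move from one level to the other and says nothing of the error left at the second. Applied to this step, the rule turns -27.5 kcal/mol into -25.2 kcal/mol (plus 2.3 kcal/mol), against -24.8 kcal/mol at ωB97M-V/def2-TZVP, 0.4 kcal/mol away, inside the margin.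

How often such an estimate holds was counted on some computed cases of the class; for further cases it may hold less often.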